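Here is the molecule: `Cc1noc(C)c1-c1cc2[nH]c(=O)[nH:7][c:8]2[c:5](-[c:10]2[c:3]([CH3:1])ccc3ncc[cH:2][c:9]32)[cH:4]1`. Begin at the dimethylisoxazole at the left end and cross its single bond into the benzene ring, which is fused to a cyclic urea whose nitrogen next to C8 carries H7. Walk on past C4, which sits beside the isoxazole carbon's neighbour on the ring, and you reach C5. From there the single bond C10-C5 leads out to a quinoline, and that bond is the moving part. No bond forms or breaks: this is the passage of two linked aromatic rings through a common plane. Next to the axis, C9 belongs to a fused ring, C3 bears a methyl group, C4 bears a hydrogen and C8 belongs to a fused ring. In the flat form C3 lines up with C4, and C9 with C8. The source of both energies and geometries is OrbMol v2 (a neural network potential).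

The forecaster read this as a crowded biaryl, with the methyl on C3 and the peri hydrogen H2 on the quinoline side, facing H4 and H7 across the bond. H7 seemed splayed back from the bond, as the outer angle at a nitrogen in that tight urea ring opens out. The forecaster pictured the rings as almost perpendicular at the start, with the methyl and H2 ruling out useful conjugation and H7 perhaps drawn weakly to the face of the quinoline. In the flat form, the methyl passing H4 looked like the easier pairing, and H2 meeting H7 head-on looked like the harder one. The transition state was expected to bend both rings, open the angles at C5 and C10, stretch the central bond and push the methyl and H2 out of plane, with methyl rotation helping a little. On that reading the forecaster placed the cost above a doubly ortho-methylated biphenyl and below a fully substituted biaryl.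

Now for the calculated path. The potential was trained to match ωB97M-V in def2-TZVPD. In the first minimum the twist of one ring against the other is about 70°, at the transition state 19°, in the second minimum about 70°. For the twist at the start the forecast came to 82°, about 12° too wide. The torsion angle C3-C10-C5-C8 is 168° at the saddle. C10-C5 runs from 1.49 Å in the first minimum to 1.51 Å at the saddle point and to 1.49 Å in the second minimum. In the first minimum the angle C9-C10-C5 is 119°, at the saddle point 124°, in the second minimum 119°. At the transition state, where C3 meets C4, H1···H4 is down to 2.05 Å. Where C9 passes C8, H2···H7 closes to 1.82 Å at the saddle point. Values are gas-phase electronic energy, counted from the starting form. The path crosses a saddle point 29.1 kcal/mol above the start. The barrier belongs to a single starting conformer. On the barrier the forecaster said 22.0 kcal/mol, which is 7.1 kcal/mol too low. The end minus the start is 0.1 kcal/mol, too little to call one the lower. Only this passage was computed, not the one that brings C3 past C8.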